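`C[C@@H]1[C@@H](S(C)(=O)=O)[C@H:7]2[CH:5]=[CH:2][C@@H:6]1[C:9](=O)[O:1]2`

Start with the bicyclic skeleton as drawn. C7 carries the ring oxygen O1, and the carbon next to C7 bears the methylsulfonyl group. C6 carries the carbonyl carbon C9, and the carbon next to C6 bears the methyl group. Between C7 and C6 runs a two-carbon bridge, C5 and C2, joined by a carbon-carbon double bond. Here is the step: `C[C@@H]1[C@@H](S(C)(=O)=O)[C@H:7]2[CH:5]=[CH:2][C@@H:6]1[C:9](=O)[O:1]2>>O=[C:9]=[O:1].C[C@@H]1[C@@H](S(C)(=O)=O)[CH:7]=[CH:5][CH:2]=[CH:6]1`

As drawn, from left to right, this step is a retro-Diels-Alder loss of carbon dioxide from the bicyclic adduct of a 2-pyrone and an alkene.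

What has to happen to the bonds? Two bonds break, C6-C9 and C7-O1, and the unit of C9 and O1 leaves as carbon dioxide. O1-C9 rises to a double bond. Now look at what stays behind: C5-C7 rises to a double bond, C6-C2 rises to a double bond, and C2-C5 drops to a single bond. You are left with a six-membered ring that still carries the methyl and methylsulfonyl groups.

The saddle point and the minima on both sides were optimised at B3LYP-D3(BJ)/def2-SVP in the gas phase. PBE0-D3(BJ)/def2-TZVP and ωB97X-D/6-311+G(d,p) are single points on those structures. So you have three levels in front of you. How high is the barrier at each of them? How far apart are the numbers? And where do the products end up relative to the reactant? One convention before any energy: read every energy as electronic energy at B3LYP-D3(BJ)/def2-SVP in the gas phase unless the sentence names something else, and every barrier as measured from the reactant at its lowest located minimum.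

What does a change of level do to the barrier? Take the two single points in turn, in the order just named. From B3LYP-D3(BJ)/def2-SVP to PBE0-D3(BJ)/def2-TZVP//B3LYP-D3(BJ)/def2-SVP the barrier, counted from the reactant at its lowest located minimum, rises by 3.4 kcal/mol; both barriers are in electronic energy in the gas phase. For the other single point, from B3LYP-D3(BJ)/def2-SVP to ωB97X-D/6-311+G(d,p)//B3LYP-D3(BJ)/def2-SVP the barrier, counted from the reactant at its lowest located minimum, rises by 4.5 kcal/mol; both barriers are in electronic energy in the gas phase.

And the barriers themselves? In the calculation, one set of structures, the saddle point and the minima on both sides as optimised at B3LYP-D3(BJ)/def2-SVP, gives a barrier in electronic energy above the reactant at its lowest located minimum in the gas phase of 31.5 kcal/mol at B3LYP-D3(BJ)/def2-SVP, 34.9 kcal/mol at PBE0-D3(BJ)/def2-TZVP and 36.0 kcal/mol at ωB97X-D/6-311+G(d,p).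

Now turn to the far end of the path, where you have carbon dioxide and the six-membered ring as separate molecules. The calculation puts the step at a -6.4 kcal/mol reaction energy at B3LYP-D3(BJ)/def2-SVP in the gas phase, in electronic energy, between the separate, relaxed molecules of the two sides. The first single point gives a -4.0 kcal/mol reaction energy at PBE0-D3(BJ)/def2-TZVP//B3LYP-D3(BJ)/def2-SVP in the gas phase, in electronic energy, between the separate, relaxed molecules of the two sides. The second single point gives a -8.7 kcal/mol reaction energy at ωB97X-D/6-311+G(d,p)//B3LYP-D3(BJ)/def2-SVP in the gas phase, in electronic energy, between the separate, relaxed molecules of the two sides.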